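An ethyl group on one partner and a primary amide group on the other sit next to the reacting atoms: `CC[C:2]#[N+:9][CH2-:5].NC(=O)[CH:6]=[CH2:1]>>CC[C:2]1=[N:9][CH2:5][C@H:6](C(N)=O)[CH2:1]1`. The step drawn here, read from left to right, is a 1,3-dipolar cycloaddition of a nitrile ylide to an alkene.

Take the left-hand partner, the nitrile ylide `[CH2-:5][N+:9]#[C:2]CC`. Its reacting atoms form a chain of three: C2, N9 and C5. C2 carries the ethyl group and is joined by a triple bond to N9. N9 bears the formal positive charge. C5 is a methylene end on N9 and bears the formal negative charge. The other partner is acrylamide, `[CH2:1]=[CH:6]C(N)=O`, which brings two reacting atoms. C6 bears one hydrogen and the primary amide group, attached through the amide carbon. C1 is the bare methylene end of the alkene. The ethyl group and the amide group stand outside the bond changes.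

Two bonds form in this step. C2-C1 forms and links the ethyl-bearing end of the ylide to the methylene end of the alkene. C5-C6 forms and links the methylene end of the ylide to the amide-bearing carbon of the alkene. C1-C6 drops to a single bond.

The product `CC[C:2]1=[N:9][CH2:5][C@H:6](C(N)=O)[CH2:1]1` is a five-membered ring of C2, N9, C5, C6 and C1, uncharged as drawn. Its ring double bond runs from C2 to N9, and C2 still carries the ethyl group. C1 and C5 are now ring methylene groups, and C6 is a stereocentre bearing the amide group and one hydrogen.

The geometries come from B3LYP-D3(BJ)/def2-SVP; the barriers, electronic energies in the gas phase, count from the complex of the two partners. The barriers here count from the complex to which the two molecules first bind: at B3LYP-D3(BJ)/def2-SVP it lies 5.4 kcal/mol below them, and from them the barrier would read -3.6 kcal/mol, a negative number. One caution: in a basis of this size each partner borrows the other's basis functions once the two are close, which lowers the complex and the transition state by a few kcal/mol against the separated molecules (basis-set superposition). The barrier of this step: 1.8 kcal/mol at B3LYP-D3(BJ)/def2-SVP; 3.0 kcal/mol at ωB97M-V/def2-TZVP; the move, +1.2 kcal/mol. Over 193 steps of the class, computed alike, that change has a median of +1.3 kcal/mol; its middle eight tenths run from +0.5 kcal/mol to +1.9 kcal/mol: this step lies inside that span. A next step of this class computed alike: its barrier at B3LYP-D3(BJ)/def2-SVP plus the class's median, give or take 0.8 kcal/mol, is what to expect at ωB97M-V/def2-TZVP: it held in eight of ten or more of these steps. For this step the sum is 3.1 kcal/mol and the barrier at ωB97M-V/def2-TZVP 3.0 kcal/mol: 0.1 kcal/mol apart, within the allowance; without the median added the miss is 1.2 kcal/mol; this step is one of the 193 steps counted.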